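What happens when this sulfur compound meets the alkyne, and how high is the barrier?

Start with the drawing, which holds the whole reaction: `[CH2:3]=[S+:2][O-:4].c1cncc([C:6]#[CH:8])c1>>c1cncc([C:6]2=[CH:8][O:4][S:2][CH2:3]2)c1`. Left of the arrow, the sulfur compound is a chain of three atoms: the methylene end C3, then S2, then O4. C3 bears two hydrogens and is double-bonded to S2. S2 carries the formal positive charge, and its neighbour O4 carries the formal negative charge. The other partner is an alkyne whose two carbons differ. C8 is the end of the triple bond and bears a single hydrogen. C6 bears a six-membered ring that holds one nitrogen, and the ring carbon joined to C6 is separated from the ring nitrogen by one carbon. The nitrogen ring is drawn the same on both sides of the arrow.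

Now read the right side. C3 is bonded to C6, and O4 is bonded to C8. These are the two new bonds: C3-C6 forms and O4-C8 forms. The drawn product has a ring of five atoms, and around it run C6, C8, O4, S2 and C3. C3-S2 drops to a single bond. C6-C8 drops to a double bond, with the nitrogen ring still on C6 and the hydrogen still on C8. S2 and O4 remain bonded to each other in the drawing, and neither bears a formal charge in the product.

The step passes through a saddle point where the reacting atoms form a ring of five atoms. How high that saddle point stands takes a calculation.

Each number in a solvent rests on single points at the gas-phase geometries, in electronic energy at B3LYP-D3(BJ)/def2-SVP, and is set against the gas phase; the barrier is counted from the complex of the two partners; up to 0.5 kcal/mol counts as about the same. For the step as drawn, the calculation finds a barrier of 19.6 kcal/mol in the gas phase. Acetonitrile raises the barrier by 0.7 kcal/mol in the conductor-like model and raises it by 0.2 kcal/mol in SMD: the second counts as about the same as in the gas phase. Toluene raises the barrier by 0.4 kcal/mol in the conductor-like model and raises it by 0.1 kcal/mol in SMD: both count as about the same as in the gas phase. Between the two solvents in the conductor-like model the barrier differs by 0.3 kcal/mol, which counts as about the same. The charges are IAO charges. The labelled atoms are the methylene carbon C3, the sulfur S2 and the oxygen O4 of the sulfur compound, with the alkyne carbons C6 and C8; at them C3-C6 and O4-C8 form, C3-S2 drops to a single bond, C6-C8 drops to a double bond, and S2-O4 is drawn single on both sides. Signs aside, the labelled atoms bear 0.49 e less charge at the transition state than at the reactant end of the path. Of every 100 steps computed alike whose labelled atoms bear over 0.10 e less charge, signs aside, at the transition state, acetonitrile in the conductor-like model lowers the barrier in 30, leaves it about the same in 35 and raises it in 35: this step is one of the 35 with the higher barrier; in SMD acetonitrile leaves this step's barrier about the same. Oxidised sulfur needs a larger basis than def2-SVP. With the geometries unchanged, a better level, ωB97M-V/def2-TZVP, gives this step a gas-phase barrier of 27.7 kcal/mol.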